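`[CH3:7][OH:1].C[C:4](C)=[N:3]c1cccc(Cl)c1>>[CH2:7]=[O:1].C[CH:4](C)[NH:3]c1cccc(Cl)c1`

`[CH3:7][OH:1].C[C:4](C)=[N:3]c1c(F)c(F)c(F)c(F)c1F>>[CH2:7]=[O:1].C[CH:4](C)[NH:3]c1c(F)c(F)c(F)c(F)c1F`

As drawn, from left to right, either reaction is an uncatalysed transfer of two hydrogens from an alcohol to an imine.

The single change between the two structures is the aryl group on N3: the 3-chlorophenyl member carries a benzene ring with one chlorine at the meta position, and the pentafluorophenyl member carries a benzene ring with fluorine on each of the five remaining ring carbons. Everything else is shared. The alcohol is methanol, whose carbon C7 bears H7 and whose oxygen O1 bears H1. The imine derives from acetone: C4 carries two methyl groups and a double bond to N3. In both reactions two bonds form and two break. H7-C4 forms and H7-C7 breaks, so H7 passes from the carbon of methanol to the imine carbon. H1-N3 forms and O1-H1 breaks, so H1 passes from the oxygen to the imine nitrogen. As drawn, C7-O1 rises to a double bond and C4-N3 drops to a single bond. The varied group is attached through a ring carbon directly to N3, an atom that gains a bond. Two fluorines of the pentafluorophenyl member stand on the ring carbons adjacent to that attachment carbon, while the chlorine of the 3-chlorophenyl member stands one ring carbon beyond such a position. Each member yields formaldehyde and a secondary amine, in which N3 bears the former H1, the aryl group and an isopropyl group built from C4, H7 and the two methyl groups.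

Both kinds of energy are asked on one set of geometries, optimised at B3LYP-D3(BJ)/def2-SVP, with the harmonic frequencies from there; all barriers here come from one level, B3LYP-D3(BJ)/def2-SVP, in the gas phase; no lower barrier is named where the two lie within 1.0 kcal/mol; both members' barriers are counted from the separated molecules; the free energies are for 298.15 K, each molecule taken as an ideal gas at 1 atm; two freely moving molecules have become one body at the saddle point, which trades translation and rotation for vibration, and the free energy counts this trade where the electronic energy does not. The 3-chlorophenyl member comes to a barrier of 19.2 kcal/mol in electronic energy, the pentafluorophenyl member to one of 23.5 kcal/mol: the 3-chlorophenyl member has the lower one, by 4.3 kcal/mol. The barriers in free energy are 31.5 kcal/mol for the 3-chlorophenyl member and 34.4 kcal/mol for the pentafluorophenyl member; between the two lies a gap of 2.9 kcal/mol, the 3-chlorophenyl member being the lower. The barriers move by +12.3 kcal/mol for the 3-chlorophenyl member and by +10.9 kcal/mol for the pentafluorophenyl member between electronic energy and free energy; the gap, the pentafluorophenyl member's barrier less the 3-chlorophenyl member's, goes from +4.3 kcal/mol to +2.9 kcal/mol: a move of 1.4 kcal/mol. Taking the counted pairs of the class together, 166 pairs of 154 reactions, by size, the median move is 10.4 kcal/mol for a barrier and 0.5 kcal/mol for a gap, and eight gaps of ten move by 0.9 kcal/mol or less; counted over the 95 pairs whose gap is called in electronic energy: the same order in free energy in 77, the other order in none, too close to call in 18; this pair is one of those counted. With a further pair of the class in view, carry the gap over from electronic energy to free energy unchanged and allow 0.9 kcal/mol, which covers eight cases of ten; against a gap's 0.5 kcal/mol, a barrier's own median move is 10.4 kcal/mol: twice as much or more; the 0.9 kcal/mol comes from the spread of the gaps' moves and holds nothing of the error of the harmonic treatment. For this pair the gap's move is 1.4 kcal/mol: beyond the 0.9 kcal/mol of eight in ten; the 3-chlorophenyl member has the lower barrier in electronic energy and in free energy alike: the order holds.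

How often such an estimate holds was counted on some computed cases of the class; for further cases it may hold less often.

Outside that comparison, on the same geometries, the more reliable ωB97M-V/def2-TZVP gives electronic barriers of 30.8 kcal/mol for the 3-chlorophenyl member and 34.8 kcal/mol for the pentafluorophenyl member.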